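You open with the bonds, in `COC(=O)C[C:3]1([C:4](=[O:6])[N-:7][Br:2])CCC1>>COC(=O)C[C:3]1([N:7]=[C:4]=[O:6])CCC1.[Br-:2]`: C3-N7 has to form, while C3-C4 and N7-Br2 have to break. The step drawn here, read from left to right, is a Hofmann rearrangement of an N-haloamide anion to an isocyanate and a halide ion.

What sits on these atoms? The drawn anion holds a four-membered carbon ring. C3 is a member of that ring, and it also carries C4 and a methylene arm that ends in the ester group. C4 holds O6 and N7, and N7 carries Br2 and the formal negative charge. So C3 has to swap its partner: it lets go of C4 and takes N7, bringing the ring and the arm along. Br2 departs as bromide, and C4-N7 rises to a double bond in the isocyanate.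

That leaves you with open questions. Does N7-Br2 let go before C3 has reached N7? How far has each bond travelled at the saddle point? Where does the negative charge of N7 go? And what does the step cost?

Take the geometry, beginning with the two bonds that break. You start with a C3-C4 distance of 1.55 Å at the reactant end of the path and an N7-Br2 distance of 1.96 Å. The optimised saddle point has lengths of 2.13 Å for C3-N7 and 1.77 Å for C3-C4 and 2.55 Å for N7-Br2 at the transition state.

How far has each bond come? For this, bond orders are Wiberg bond orders in the IAO basis and charges are IAO charges, at B3LYP-D3(BJ)/ma-def2-SVP (with p functions on hydrogen). N7-Br2 has made 65% of its change in bond order at the transition state. On the carbon side, C3-C4 has made 42% of its change in bond order, and C3-N7 has made 23% of its change in bond order. The three forming and breaking bonds have made 43% of their change in bond order on average, and the saddle point is central. And C4, the atom that stays between N7 and O6? The same structure has C4-N7 with a bond order of 1.78 at the transition state and C4-O6 with a bond order of 1.58.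

What about the sequence? Along the path N7-Br2 changes before C3-N7, and the path has a single stage.

Now follow the negative charge. You begin with -0.58 e on N7 at the reactant end of the path and -0.11 e on Br2. At the saddle point you find -0.36 e on N7 at the transition state and -0.70 e on Br2.

Time for the energies: energies are given in electronic energy at ωB97M-V/def2-TZVP//B3LYP-D3(BJ)/ma-def2-SVP (with p functions on hydrogen) in a conductor-like polarizable continuum model of water and a barrier is counted from the reactant at its lowest located minimum, unless something else is named; the geometries were optimised in that medium too. How high is the climb? The calculation gives a 20.0 kcal/mol barrier at ωB97M-V/def2-TZVP//B3LYP-D3(BJ)/ma-def2-SVP (with p functions on hydrogen) in a conductor-like polarizable continuum model of water, in electronic energy, above the reactant at its lowest located minimum.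

And where does the step end? Computed, it closes with a -38.8 kcal/mol reaction energy at ωB97M-V/def2-TZVP//B3LYP-D3(BJ)/ma-def2-SVP (with p functions on hydrogen) in a conductor-like polarizable continuum model of water, in electronic energy, between the separate, relaxed molecules of the two sides.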